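Which bonds have to be made and broken in `FC(F)[C:8]#[N+:4][N-:3][CH:9]=[CH2:2]>>FC(F)[C:8]1=[N:4][N:3]=[CH:9][CH2:2]1`, and how large is the barrier of this step?

As drawn, from left to right, this step is a 1,5-electrocyclisation of an N-vinyl nitrile imine.

The one bond that has to be made is C8-C2, and none has to be broken outright: every other change is a change of bond order. Take the reactant along its open chain of five atoms. C8 carries the difluoromethyl group, whose carbon holds two fluorines and one hydrogen, and C8 is joined to N4 by a triple bond. N4 bears the formal positive charge. It is joined to N3, which bears the formal negative charge, so the two charges stand on neighbouring nitrogens. N3 is joined to C9, and C9 is joined to C2 by a double bond. C9 carries one hydrogen, and C2, the far end of the chain, carries two.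

Now read the changes off the two drawings. C8-C2 forms and joins the two ends of the chain. C8-N4 drops from a triple bond to a double bond. C9-C2 drops to a single bond. N3-C9 rises to a double bond. N3-N4 is drawn as a single bond on both sides. No hydrogen changes its atom, and the difluoromethyl group stays on C8, outside the bonds that change.

The product is a neutral ring of five atoms with two double bonds in it, one from C8 to N4 and one from N3 to C9, and C2 is now a ring methylene between C8 and C9.

In this class one molecule passes through the saddle point; level, geometries and harmonic frequencies: B3LYP-D3(BJ)/def2-SVP; an ideal gas, 298.15 K, 1 atm; barriers count from the reactant at its lowest located minimum. A Gibbs free energy of activation adds to the electronic barrier the changes in zero-point energy, thermal enthalpy and, times minus the temperature, entropy. A correction of +0.8 kcal/mol leads from 16.6 kcal/mol in electronic energy to 17.4 kcal/mol in free energy. The entropy term alone comes to +2.3 kcal/mol: a single molecule keeps its translation and nearly all its rotation on the way to the saddle point. Over 99 counted reactions of the class: a median of +0.7 kcal/mol, -0.1 kcal/mol to +1.2 kcal/mol for four in five; here it lies inside that range. What to try on a further reaction of the class: add 0.7 kcal/mol, allow a margin of 0.8 kcal/mol; at least four cases in five stayed inside that. For this reaction the sum is 17.3 kcal/mol, the computed barrier 17.4 kcal/mol: a gap of 0.1 kcal/mol, inside the margin.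

How often such an estimate holds was counted on some computed cases of the class; for further cases it may hold less often.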